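Which bonds change in `C[Si](C)(C)C[C:5]1=[CH:8][CH2:1][O:7][C:9](=O)[CH2:2]1>>C[Si](C)(C)C[C:5]([CH:8]=[CH2:1])=[CH2:2].O=[C:9]=[O:7]`, and how high is the barrier?

As drawn, from left to right, this step is a retro-hetero-Diels-Alder loss of carbon dioxide from a 3,6-dihydro-2-pyranone to a diene.

Two bonds have to be broken, C2-C9 and C1-O7, and no two atoms that were apart become bonded. Three bonds rise to double bonds: C2-C5, C8-C1 and O7-C9. C5-C8 drops to a single bond.

Now walk round the reactant, a six-membered ring of five carbons and one oxygen, which makes it a cyclic ester. O7 is the ring oxygen. It links C1, a methylene carbon, to C9, the carbonyl carbon, which carries another oxygen outside the ring. On its other side C9 is bonded to C2, also a methylene carbon. C2 is joined to C5, C5 is joined by the ring's double bond to C8, which bears one hydrogen, and C8 is joined back to C1.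

The one substituent on the ring stands on C5: a trimethylsilylmethyl group, with a methylene carbon between the ring and the silicon. None of that group's bonds changes in this step.

In the products the ring is gone. C1 and C2 are now the terminal methylene carbons of the diene, a chain of four carbons running C2, C5, C8, C1, and the trimethylsilylmethyl group sits on the inner carbon C5. C9 departs with both its oxygens as carbon dioxide.

Gas phase, electronic energies, barriers from the reactant at its lowest located minimum; the geometries come from B3LYP-D3(BJ)/def2-SVP.

40.3 kcal/mol at M06-2X/def2-TZVP, 39.0 kcal/mol at ωB97M-V/def2-TZVP: this step's barrier moves by -1.3 kcal/mol between the two.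

Among the 476 steps of its class computed alike the median move is -1.4 kcal/mol; between -1.8 kcal/mol and -0.9 kcal/mol lie eight of ten: this step lies inside that span.

A next step of this class computed alike: its barrier at M06-2X/def2-TZVP plus the class's median, give or take 0.5 kcal/mol, is what to expect at ωB97M-V/def2-TZVP: it held in eight of ten or more of these steps.

Held against this step: the sum, 38.9 kcal/mol, lies 0.1 kcal/mol from the barrier at ωB97M-V/def2-TZVP, 39.0 kcal/mol: inside the allowance.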